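I start from the drawing: `C[C:5]#[N+:8][N-:4]/[C:9](C)=[N:7]/c1ccccc1F>>C[c:5]1[n:8][n:4][c:9](C)[n:7]1-c1ccccc1F`. C5 carries a methyl group. C9 carries a methyl group as well. N7 carries a fluorophenyl ring. N8 bears the formal plus charge and N4 the formal minus charge. The chain runs C5, N8, N4, C9, N7, and its two ends must meet.

As drawn, from left to right, this step is a ring closure of an N-imidoyl nitrile imine to a 4H-1,2,4-triazole.

One bond forms, C5-N7. The product holds a five-membered ring. C9-N7 drops to a single bond. N4-C9 rises to a double bond. C5-N8 drops from a triple bond to a double bond. I commit to that bookkeeping and move on.

How long is the forming bond at the saddle point? The optimised structure has a C5-N7 distance of 2.50 Å at the transition state, set against a C5-N7 distance of 1.39 Å at the product end of the path. One convention for the next lines: by bond order is meant the Wiberg bond order in the IAO basis, by charge the IAO charge, at B3LYP-D3(BJ)/def2-SVP. How far has the new bond come? C5-N7 stands at 9% of its change in bond order at the transition state. And the other ring bonds? The saddle point carries N4-C9 with a bond order of 1.21, C5-N8 with a bond order of 2.30 and C9-N7 with a bond order of 1.60.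

Does charge move between the two ends of the new bond? N7 carries a charge of -0.36 e on N7 at the reactant end of the path, then a charge of -0.35 e on N7 at the transition state. C5 carries a charge of 0.10 e on C5 at the reactant end of the path, then a charge of 0.17 e on C5 at the transition state.

Where on the path am I? This is an early transition state, and along the path the bonds change in one stage.

How high is the climb? Now the convention for energy: energies are given in free energy (harmonic, 1 atm) at M06-2X/def2-TZVP//B3LYP-D3(BJ)/def2-SVP in the gas phase, unless something else is named, and a barrier is counted from the reactant at its lowest located minimum. The calculation gives a 7.7 kcal/mol barrier in free energy (harmonic, 1 atm) above the reactant at its lowest located minimum at M06-2X/def2-TZVP//B3LYP-D3(BJ)/def2-SVP in the gas phase. And with a medium around the molecule? Going from the gas phase to the SMD (solvation model based on density) continuum model of acetonitrile at B3LYP-D3(BJ)/def2-SVP, in electronic energy, raises the barrier, counted from the reactant at its lowest located minimum, by 1.5 kcal/mol.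

Where does the step end? It ends at a reaction energy in free energy (harmonic, 1 atm) between the separate, relaxed molecules of the two sides at M06-2X/def2-TZVP//B3LYP-D3(BJ)/def2-SVP in the gas phase that comes to -48.7 kcal/mol.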